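In `C[O:7][CH:2](C)[CH3:5]` the carbon C2 carries four neighbours: the hydrogen H2, the methyl carbon C5, a second methyl group, and the oxygen O7, which in turn bears a methyl group of its own. The reaction `C[O:7][CH:2](C)[CH3:5]>>C[O+:7]=[C-:2]C.[CH4:5]` takes two of these neighbours away from the same carbon. C2-H2 breaks, C2-C5 breaks, and C5-H2 forms, so that H2 and the methyl group of C5 leave as methane, `[CH4:5]`. What remains is `C[C-:2]=[O+:7]C`, drawn with a negative formal charge on C2, a positive one on O7 and a double bond between the two. C2, H2 and C5 make up a three-membered ring of reacting atoms, and O7 stands outside it.

From the structures alone, the forecaster reasoned that the cost of the step would be that of making a carbene out of a saturated carbon. It reasoned that two bonds are given up and only one is won back, and that donation from the oxygen lone pair would repay part of the loss. The forecaster pictured the reverse step as the insertion of a stabilised carbene into a bond of methane, and it expected the forward barrier to stand only a little above the reaction energy. The forecaster argued that a step with so costly a product should have a late transition state. In the reverse direction the carbene was thought to engage the hydrogen first, so that in the forward direction C2-C5 would loosen before C2-H2. The forecaster expected these motions to blend through a single saddle, so that the path would run in one stage.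

Two conventions are needed for the walk along the path. For the energies, the level is B3LYP-D3(BJ)/def2-SVP in the gas phase and the energies are given in electronic energy, unless something else is named; a barrier is counted from the minimum at the reactant end of the path. For the bonds, the bond orders are of Wiberg's kind, in the IAO basis.

The place to begin is the triangle of C2, H2 and C5 at the reactant end of the stretch: at 1% of the stretch of the path in which the bonds change the electronic energy at B3LYP-D3(BJ)/def2-SVP in the gas phase is 41.9 kcal/mol above the minimum at the reactant end of the path, with C5-H2 at 2.33 Å (bond order 0.00), C2-H2 at 1.10 Å (0.94), C2-C5 at 2.11 Å (0.84). The next thing to look for is the top of the energy profile and the position of H2 between its two carbon partners there. At the saddle, at 39% of that stretch the energy is 81.9 kcal/mol, with C5-H2 at 1.46 Å (bond order 0.30), C2-H2 at 1.21 Å (0.64), C2-C5 at 2.31 Å (0.55). The climb to this point comes out as an 81.9 kcal/mol barrier in electronic energy above the minimum at the reactant end of the path at B3LYP-D3(BJ)/def2-SVP in the gas phase. On the same geometries the second method yields an 86.5 kcal/mol barrier in electronic energy above the minimum at the reactant end of the path at ωB97M-V/def2-TZVP//B3LYP-D3(BJ)/def2-SVP in the gas phase. On the height of the barrier, the blind forecast of 83.0 kcal/mol for the barrier in electronic energy above the minimum at the reactant end of the path at B3LYP-D3(BJ)/def2-SVP in the gas phase lies 1.1 kcal/mol over the calculated value and counts as a hit.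

Where does the saddle stand with respect to the bond changes? The blind forecast that the transition state would be late does not hold: judged by how far the bond changes have come, the transition state is early.

The sequence of the two breaking bonds can be asked of their midpoints. In the calculation C2-C5 reaches half of its change at 42% of the stretch of the path in which the bonds change, and C2-H2 reaches half of its change at 46% of that stretch. As to the sequence, the blind forecast that C2-C5 would change before C2-H2 along the path stays open: the calculation does not settle it.

What is left to inspect is the product end, where methane and the carbene fragment stand apart: at 97% of the stretch of the path in which the bonds change the electronic energy at B3LYP-D3(BJ)/def2-SVP in the gas phase is 63.7 kcal/mol above the minimum at the reactant end of the path, with C5-H2 at 1.10 Å (bond order 0.91), C2-H2 at 2.02 Å (0.06), C2-C5 at 2.81 Å (0.06). At this level the saddle stands further above the product end than the forecast of a barrier only a little above the reaction energy suggested. Concerning the shape of the whole profile, the blind forecast that the path would run in one stage holds: the path runs in one stage.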